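In trimethylsilyl azide, `C[Si](C)(C)[N:4]=[N+:7]=[N-:8]`, a trimethylsilyl group sits on N4, one end of a chain of three nitrogens, and in chloroethyne, `Cl[C:3]#[CH:6]`, a chlorine atom sits on C3, while the other alkyne carbon, C6, bears a hydrogen. The product side holds a single molecule, `C[Si](C)(C)[n:4]1[n:7][n:8][cH:6][c:3]1Cl`, a triazole that carries the silyl group on a ring nitrogen and the chlorine on a ring carbon. The step drawn here, read from left to right, is a 1,3-dipolar cycloaddition of an azide to an alkyne.

The azide chain runs from N4 through N7 to N8, and it is drawn with a positive formal charge on N7 and a negative formal charge on N8. Two bonds are new on the product side: N4-C3, which joins the silyl-bearing nitrogen to the chlorine-bearing carbon, and N8-C6, which joins the other end of the nitrogen chain to the carbon that bears hydrogen. These two bonds close a five-membered ring of N4, N7, N8, C6 and C3, in which the silyl group and the chlorine stand on adjacent atoms. The opposite pairing, N4 with C6, is absent from the drawing. No bond breaks as the step is drawn. The product carries no formal charges, and the triple bond of the alkyne and the double bonds of the azide are gone from its drawing, where N4-N7, N7-N8 and C3-C6 are ring bonds.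

The class is one in which two molecules become one; energies, geometries and harmonic frequencies alike come from B3LYP-D3(BJ)/def2-SVP, gas phase; both reaction energies are differences between the separate, relaxed molecules of the two sides, product side less reactant side. The electronic reaction energy of this step, -72.0 kcal/mol, becomes -67.6 kcal/mol with zero-point energy: the correction amounts to +4.4 kcal/mol. The correction is a change in zero-point energy, the energy that every vibration keeps even at absolute zero: two molecules end as one, so free motion has turned into further vibrations, and the product side holds more zero-point energy. Across all classes, over 22,029 computed steps in which two molecules become one (none larger than 28 non-hydrogen atoms), the corrections centre on a median of +4.5 kcal/mol, with four in five between +3.4 kcal/mol and +5.6 kcal/mol; where no class is known, add 4.5 kcal/mol to the electronic reaction energy and keep a margin of 1.1 kcal/mol. That margin comes from the classes counted, most of them cycloadditions, and holds less often outside them. For the 427 steps counted in this class alone the correction has a median of +4.9 kcal/mol and spans +4.3 kcal/mol to +5.3 kcal/mol in four cases of five; this step lies inside that range. The reaction energy with zero-point energy of a further step of this class is estimated by its electronic reaction energy plus 4.9 kcal/mol, the margin being 0.6 kcal/mol, as far as that range reaches from the median; what the margin covers is the correction's spread, not the error of a reaction energy. For this step the count of molecules alone leads to -67.5 kcal/mol, the calculation to -67.6 kcal/mol: a gap of 0.1 kcal/mol, inside the count's margin of 1.1 kcal/mol. With the class known, -72.0 kcal/mol plus 4.9 kcal/mol comes to -67.1 kcal/mol, which leaves 0.5 kcal/mol to the computed -67.6 kcal/mol, inside the class's margin of 0.6 kcal/mol; of the two the rule by the count of molecules lands nearer.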